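Start with what you can see in the drawing, `C[C@@H:9]1[CH:1]=[C:4](Br)[CH2:5][C:8](=O)[O:6]1`. It is a six-membered ring with one oxygen in it, an ester closed on itself. C9 carries a methyl group and one hydrogen, and it is bonded to the ring oxygen O6. Beside it stands C1, which bears one hydrogen and is double-bonded to C4. C4 carries the bromine. C5 is a methylene group between C4 and the carbonyl carbon C8, and C8 is bonded back to O6.

Which bonds have to change? Read across the reaction, `C[C@@H:9]1[CH:1]=[C:4](Br)[CH2:5][C:8](=O)[O:6]1>>C/[CH:9]=[CH:1]/[C:4](Br)=[CH2:5].O=[C:8]=[O:6]`. C5-C8 breaks and C9-O6 breaks. C5-C4 rises to a double bond and C1-C9 rises to a double bond, while C4-C1 drops to a single bond. O6-C8 rises to a double bond in the carbon dioxide. Notice that the bromine stays on C4 throughout and the methyl group stays on C9.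

So where is the fork? The bonds are the same on both paths. What differs is the alkene that carries the methyl group: the E-alkene path ends in `C=C(Br)/C=C/C`, the Z-alkene path in `C=C(Br)/C=C\C`, each beside carbon dioxide.

From the structures alone, what would you expect? The forecaster pictured the methyl group on C9 turning as the bond to O6 stretches. Rotated outward it would end up on the E-alkene, and rotated inward toward the hydrogens on C5 it would end up on the Z-alkene. The forecaster reasoned that an inward methyl group would push against a hydrogen on C5 and brush the leaving carbon dioxide. The forecaster thought that the bromine on C4 would do little to tell the paths apart. The forecaster expected that the E-alkene path would have the lower barrier. The forecaster guessed a figure for the gap as well.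

Energies are given in electronic energy at ωB97M-V/def2-TZVP//B3LYP-D3(BJ)/def2-SVP in the gas phase, unless something else is named, and a barrier is counted from the reactant at its lowest located minimum. The blind forecast that the E-alkene path would have the lower barrier holds: the barrier in electronic energy above the reactant at its lowest located minimum at ωB97M-V/def2-TZVP//B3LYP-D3(BJ)/def2-SVP in the gas phase on the Z-alkene path, 49.1 kcal/mol, is higher than that on the E-alkene path, 41.0 kcal/mol. On the size of the separation, the blind forecast of 4.0 kcal/mol for the gap by which the E-alkene path would lie below the other, both barriers taken in electronic energy above the reactant at its lowest located minimum at ωB97M-V/def2-TZVP//B3LYP-D3(BJ)/def2-SVP in the gas phase, came out 4.1 kcal/mol too small.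

Put the fork into one line: the E-alkene path is favoured over the Z-alkene path, of the paths computed. Read as a single gap, the barrier in electronic energy above the reactant at its lowest located minimum at ωB97M-V/def2-TZVP//B3LYP-D3(BJ)/def2-SVP in the gas phase of the Z-alkene path lies 8.1 kcal/mol above that of the E-alkene path.

Next come the two transition states. Bond orders are Wiberg bond orders in the IAO basis, at B3LYP-D3(BJ)/def2-SVP. Where on the path does each saddle point stand? The transition state is central in both paths. You have two bonds to watch, the one to the carbonyl carbon and the one to the ring oxygen. Which has moved on at each saddle point? At the E-alkene transition state, C5-C8 is less advanced than C9-O6. Cross the fork and look again: at the Z-alkene transition state, C9-O6 is further along than C5-C8. Now set the two transition states beside each other, bond for bond: the two paths are about the same in the C5-C8 distance, the C9-O6 distance, the mean share of their change in bond order that the two breaking bonds have made and the synchronicity, all at the transition state.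

Now the product side, with the diene and carbon dioxide apart. The reaction energy in electronic energy between the separate, relaxed molecules of the two sides at ωB97M-V/def2-TZVP//B3LYP-D3(BJ)/def2-SVP in the gas phase on the Z-alkene path, 5.1 kcal/mol, is higher than that on the E-alkene path, 2.1 kcal/mol. Finally, take the energies from the method that produced the geometries: the barrier in electronic energy above the reactant at its lowest located minimum at B3LYP-D3(BJ)/def2-SVP in the gas phase on the Z-alkene path, 42.5 kcal/mol, is higher than that on the E-alkene path, 35.2 kcal/mol.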